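In `CC(C)[SiH2:3][CH2:4][C:2]#[N:6]>>CC(C)[SiH2:3][N:6]=[C:2]=[CH2:4]`, Si3-N6 forms and Si3-C4 breaks. Silicon keeps its isopropyl group and its two hydrogens and changes partner, from the methylene carbon C4 to the nitrile nitrogen N6. C4-C2 rises to a double bond, and C2-N6 goes from the triple bond drawn on the left to the double bond drawn on the right. The step drawn here, read from left to right, is a 1,3 shift of silicon from carbon to nitrogen in alpha-silyl nitriles.

The structures leave two things open. How high does the saddle point between these two minima lie? And how far does that number differ from one level of theory to another? The saddle point and the minima on both sides were optimised at B3LYP-D3(BJ)/def2-SVP in the gas phase. Every other level comes as a single point on those geometries.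

The first question belongs to the level of the geometries. Unless something else is named, an energy here is an electronic energy at B3LYP-D3(BJ)/def2-SVP in the gas phase, and a barrier is counted from the reactant at its lowest located minimum. For the climb to the saddle point, the calculation gives a barrier in electronic energy above the reactant at its lowest located minimum at B3LYP-D3(BJ)/def2-SVP in the gas phase that comes to 56.3 kcal/mol. What separates the two ends of the step? Here the computed answer is a reaction energy of 8.1 kcal/mol in electronic energy between the reactant and the product, each at its lowest located minimum at B3LYP-D3(BJ)/def2-SVP in the gas phase.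

What number comes out when only the basis set is exchanged? This single point yields a barrier in electronic energy above the reactant at its lowest located minimum at B3LYP-D3(BJ)/6-31G(d)//B3LYP-D3(BJ)/def2-SVP in the gas phase that comes to 55.2 kcal/mol. For the two ends of the step it yields a reaction energy of 10.6 kcal/mol in electronic energy between the reactant and the product, each at its lowest located minimum at B3LYP-D3(BJ)/6-31G(d)//B3LYP-D3(BJ)/def2-SVP in the gas phase. Set against B3LYP-D3(BJ)/def2-SVP, B3LYP-D3(BJ)/6-31G(d)//B3LYP-D3(BJ)/def2-SVP lowers the barrier, counted from the reactant at its lowest located minimum, by 1.1 kcal/mol, both in electronic energy in the gas phase.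

The next level, B3LYP/6-31G(d), keeps that basis set and leaves off the dispersion term. What stands for the barrier there? This single point delivers a barrier in electronic energy above the reactant at its lowest located minimum at B3LYP/6-31G(d)//B3LYP-D3(BJ)/def2-SVP in the gas phase that comes to 55.8 kcal/mol. Beside it stands a reaction energy of 9.5 kcal/mol in electronic energy between the reactant and the product, each at its lowest located minimum at B3LYP/6-31G(d)//B3LYP-D3(BJ)/def2-SVP in the gas phase. Set against B3LYP-D3(BJ)/def2-SVP, B3LYP/6-31G(d)//B3LYP-D3(BJ)/def2-SVP moves the barrier, counted from the reactant at its lowest located minimum, by 0.5 kcal/mol, which counts as about the same, both in electronic energy in the gas phase.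

Two levels remain, and each brings both a different functional and a different basis set from those of the geometries. What does M06-2X/def2-TZVP give for the saddle point? The single point there comes out as a barrier in electronic energy above the reactant at its lowest located minimum at M06-2X/def2-TZVP//B3LYP-D3(BJ)/def2-SVP in the gas phase that comes to 51.9 kcal/mol. The ends of the step stand apart by a reaction energy of 8.4 kcal/mol in electronic energy between the reactant and the product, each at its lowest located minimum at M06-2X/def2-TZVP//B3LYP-D3(BJ)/def2-SVP in the gas phase. Set against B3LYP-D3(BJ)/def2-SVP, M06-2X/def2-TZVP//B3LYP-D3(BJ)/def2-SVP lowers the barrier, counted from the reactant at its lowest located minimum, by 4.4 kcal/mol, both in electronic energy in the gas phase.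

And the last of them, ωB97X-D/def2-TZVP? Its single point brings a barrier in electronic energy above the reactant at its lowest located minimum at ωB97X-D/def2-TZVP//B3LYP-D3(BJ)/def2-SVP in the gas phase that comes to 55.1 kcal/mol. For reactant and product it brings a reaction energy of 9.7 kcal/mol in electronic energy between the reactant and the product, each at its lowest located minimum at ωB97X-D/def2-TZVP//B3LYP-D3(BJ)/def2-SVP in the gas phase. Set against B3LYP-D3(BJ)/def2-SVP, ωB97X-D/def2-TZVP//B3LYP-D3(BJ)/def2-SVP lowers the barrier, counted from the reactant at its lowest located minimum, by 1.2 kcal/mol, both in electronic energy in the gas phase.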